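A: Begin with what the forecaster could see. It had the two drawn structures, `C[CH:5](C)[N:8]1[CH2:4][CH2:3]1` and `C[CH:5](C)[CH2:4][N:8]=[CH2:3]`, the list of bonds that change, and the level and medium. It had no energy, no length and no bond order from any calculation.

B: And what do the drawings alone say?

A: N8 sits in a ring of three atoms with C4 and C3, and it carries the isopropyl carbon C5. In the product that ring is gone. C5-C4 forms, C4-C3 breaks, C5-N8 breaks, and N8-C3 rises to a double bond. The isopropyl group ends up on C4, and C3 remains as a methylene end on the imine nitrogen.

B: How did the forecaster get from there to a barrier?

A: The forecaster reasoned that three bonds change in one step with no polar group to help. It thought the lone pair on the nitrogen could assist the ring bond in opening by building the double bond to C3. It expected the new bond to form only after two sigma bonds had been stretched, and it expected the opening of the ring to repay only part of that cost. On that reasoning the barrier should be very high by ordinary standards.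

B: And the geometry?

A: The forecaster pictured a bridged arrangement of C5, C4 and N8, with C3 already loosened. Both breaking bonds should therefore be stretched beyond single-bond length, and it guessed roughly the same elongation for each.

B: Where on the path did it put the saddle point?

A: The forecaster judged the product to be the more stable side, which it thought would pull the transition state toward the reactant. It reasoned that the amount of bond reorganisation would push the other way, and its guess was central.

B: Then the geometry. What surrounds the reacting atoms at the saddle point?

A: They form a ring of four atoms, and the optimised structure has a single imaginary frequency of 631i cm-1. Take the exocyclic bond to nitrogen: it starts as C5-N8 at 1.46 Å at the reactant end of the path and reaches C5-N8 at 2.06 Å at the transition state. On this distance, the forecast of 2.02 Å for C5-N8 was 0.04 Å too short, which counts as a hit.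

B: And the ring bond that has to go?

A: The calculation finds C4-C3 at 1.49 Å at the reactant end of the path and then C4-C3 at 1.51 Å at the transition state. The forecast of 2.10 Å for C4-C3 was 0.59 Å too long.

B: What about the new bond?

A: The saddle point shows C5-C4 at 1.98 Å, and the path closes with C5-C4 at 1.54 Å at the product end of the path.

B: Lengths are one measure. How far have the bonds come electronically?

A: A convention is needed for that: bond orders are Wiberg bond orders in the IAO basis and charges are IAO charges, at B3LYP-D3(BJ)/def2-SVP. By that measure C5-N8 stands at 63% of its change in bond order at the transition state, and C5-C4 stands at 46% of its change in bond order. For the ring bond, C4-C3 stands at 11% of its change in bond order. The guess that the new bond would form only after both sigma bonds had been stretched does not hold, since C5-C4 is ahead of C4-C3.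

B: Does the sequence along the path go the same way?

A: Along the path C4-C3 lags behind C5-N8, and along the path C5-C4 changes before C4-C3. Still, the path runs in one stage.

B: Which motion carries the imaginary mode?

A: C5-C4 makes up 70% of the stretching of the three forming and breaking bonds in the imaginary mode.

B: So where does the saddle point stand overall?

A: Over the whole set, the three forming and breaking bonds have made 40% of their change in bond order on average at the transition state. As to its position, the blind forecast that the transition state would be central holds: the transition state is central.

B: Now the energies. Under which convention?

A: Here the level is ωB97M-V/def2-TZVP//B3LYP-D3(BJ)/def2-SVP in the gas phase and the energies are given in electronic energy, unless something else is named; a barrier is counted from the minimum at the reactant end of the path. The two ends of the path are separated by a reaction energy in electronic energy between the minima at the two ends of the path at ωB97M-V/def2-TZVP//B3LYP-D3(BJ)/def2-SVP in the gas phase that comes to -11.1 kcal/mol.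

B: And the climb?

A: Two other functionals come before the reference one. One yields a 99.4 kcal/mol barrier in electronic energy above the minimum at the reactant end of the path at B3LYP-D3(BJ)/def2-SVP in the gas phase. Another yields a 98.0 kcal/mol barrier in electronic energy above the minimum at the reactant end of the path at M06-2X/def2-TZVP//B3LYP-D3(BJ)/def2-SVP in the gas phase. The reference value is a 97.0 kcal/mol barrier in electronic energy above the minimum at the reactant end of the path at ωB97M-V/def2-TZVP//B3LYP-D3(BJ)/def2-SVP in the gas phase.

B: How does that compare?

A: The blind forecast of 65.0 kcal/mol for the barrier in electronic energy above the minimum at the reactant end of the path at ωB97M-V/def2-TZVP//B3LYP-D3(BJ)/def2-SVP in the gas phase was 32.0 kcal/mol too low.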